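`COC(=O)[C:3]1=[C:5](F)[C@H:8]2O[C@@H:2]1[CH:4]=[CH:9]2`

What sits on or next to the reacting atoms? C3 carries the ester group and C5 carries a fluorine, and these two carbons share the substituted double bond of the bicycle. C2 and C8 are the bridgeheads: each holds one hydrogen and the bridging oxygen. C4 and C9 share the other double bond and carry one hydrogen each, with no further substituent. The reaction as drawn is `COC(=O)[C:3]1=[C:5](F)[C@H:8]2O[C@@H:2]1[CH:4]=[CH:9]2>>COC(=O)[c:3]1[c:5](F)[cH:8]o[cH:2]1.[CH:9]#[CH:4]`.

As drawn, from left to right, this step is a retro-Diels-Alder loss of an alkyne from a 7-oxanorbornadiene to a furan.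

What is the skeleton of the reactant? `COC(=O)[C:3]1=[C:5](F)[C@@H:8]2[CH:9]=[CH:4][C@H:2]1O2` is a six-membered carbon ring, running C2, C3, C5, C8, C9, C4, with one oxygen bridging C2 and C8. Both carbon-oxygen bonds of that bridge remain in the product.

Which single bonds are lost? Two bonds break: C8-C9 and C2-C4. Each joins a bridgehead to one carbon of the unsubstituted double bond.

What becomes of the two carbons cut loose? C4 and C9 leave as `[CH:9]#[CH:4]`, and C4-C9 rises to a triple bond. Each of them still bears its one hydrogen.

What happens in the part that remains? C8-C5 rises to a double bond, C3-C2 rises to a double bond, and C5-C3 drops to a single bond. What is new in `COC(=O)[c:3]1[cH:2]o[cH:8][c:5]1F` is the furan ring: C2 and C8 flank the oxygen with one hydrogen each, the ester group is on C3 and the fluorine is on C5.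

Gas phase, electronic energies, barriers from the reactant at its lowest located minimum; the geometries come from B3LYP-D3(BJ)/def2-SVP. This step's barrier reads 38.7 kcal/mol at B3LYP-D3(BJ)/def2-SVP and 43.6 kcal/mol at ωB97M-V/def2-TZVP, a move by +4.9 kcal/mol. Eight of ten of the 153 steps of its class computed alike show a move between +3.9 kcal/mol and +7.1 kcal/mol, with a median of +5.4 kcal/mol: this step lies inside that span. In eight of ten or more of these steps the class's median, added to the barrier at B3LYP-D3(BJ)/def2-SVP, gave the barrier at ωB97M-V/def2-TZVP to within 1.7 kcal/mol: on a next step of the class computed alike allow for that much. For this step too the sum came within the allowance: 44.1 kcal/mol, 0.5 kcal/mol from its barrier at ωB97M-V/def2-TZVP.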